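At first sight of `C1COC([C:5]2=[CH:8][C@H:4]([SiH3:9])[CH:1]=[CH:3]2)O1>>C1COC([C:5]2=[CH:3][C@@H:1]([SiH3:9])[CH:4]=[CH:8]2)O1` the forecaster reasoned that the two sides would be essentially mirror images of each other. The step drawn here, read from left to right, is a [1,5]-sigmatropic shift of a silyl group around a cyclopentadiene ring. What exactly is drawn? The five-membered ring holds C5, C8, C4, C1 and C3. In the reactant the silyl group stands on C4, the one saturated ring carbon, and in the product it stands on the neighbouring C1. Si9-C4 breaks and Si9-C1 forms. C4-C8 and C3-C5 rise to double bonds, while C1-C3 and C5-C8 drop to single bonds. C5 carries the dioxolane ring and lies two bonds from C4 on one side and two bonds from C1 on the other.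

From that symmetry the forecaster concluded that the transition state would be central. It pictured the silicon bridging C4 and C1 equidistantly above the ring. The forecaster argued that a large, polarisable silicon could bond loosely to two carbons at once. It reasoned that the silicon-carbon bond would be long and weak, and that the five-membered ring would hold C4 and C1 close together. The dioxolane ring was thought to be too remote to disturb the barrier. The forecaster expected the shift to go readily and attached a figure to the barrier. Both silicon-carbon distances were expected to be stretched beyond a normal single bond and equal within the precision of the guess.

So what has to be known? How high is the barrier, how long are the two silicon-carbon contacts, and where does the transition state stand?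

Take the height, and begin with the terms of the count. Barriers are counted from the reactant at its lowest located minimum; unless something else is named they are given in electronic energy, in the gas phase, at B3LYP-D3(BJ)/def2-TZVP//B3LYP-D3(BJ)/def2-SVP. Do the two sides really differ in energy? For the two sides of the step the calculation sets out a 0.0 kcal/mol reaction energy in electronic energy between the separate, relaxed molecules of the two sides at B3LYP-D3(BJ)/def2-TZVP//B3LYP-D3(BJ)/def2-SVP in the gas phase. Is there more than one crest to consider? The path has a single stage. Passing from one side to the other costs a barrier of 14.8 kcal/mol in electronic energy above the reactant at its lowest located minimum at B3LYP-D3(BJ)/def2-TZVP//B3LYP-D3(BJ)/def2-SVP in the gas phase. The blind forecast of 14.0 kcal/mol for the barrier in electronic energy above the reactant at its lowest located minimum at B3LYP-D3(BJ)/def2-TZVP//B3LYP-D3(BJ)/def2-SVP in the gas phase came out 0.8 kcal/mol too low, which counts as a hit.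

A barrier alone says nothing about the geometry, so the distances must be looked at one by one. On the side of C4, the path opens with an Si9-C4 distance of 1.92 Å at the reactant end of the path, and the optimised structure then has an Si9-C4 distance of 2.16 Å at the transition state. The forecast of 2.35 Å for Si9-C4 came out 0.19 Å too long. On the side of C1, the path closes with an Si9-C1 distance of 1.92 Å at the product end of the path, and the saddle point has an Si9-C1 distance of 2.15 Å at the transition state. The forecast of 2.35 Å for Si9-C1 came out 0.20 Å too long. Set side by side, Si9-C1 at the transition state, 2.15 Å, and Si9-C4, 2.16 Å, are about the same.

Distances cannot tell how much of each bond is present, and for that a measure of bonding is needed. By bond order is meant the Wiberg bond order in the IAO basis, by charge the IAO charge, at B3LYP-D3(BJ)/def2-SVP. The silicon is held by Si9-C4 with a bond order of 0.43 at the transition state and Si9-C1 with a bond order of 0.43. Around the ring the saddle point carries C4-C8 with a bond order of 1.35 and C3-C5 with a bond order of 1.42. The remaining pair comprises C1-C3 with a bond order of 1.34 and C5-C8 with a bond order of 1.41.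

And what do the atoms themselves carry? The calculation assigns Si9 with a charge of 0.65 e at the reactant end of the path, then Si9 with a charge of 0.68 e at the transition state. Its C4 appears as C4 with a charge of -0.35 e at the reactant end of the path, then C4 with a charge of -0.24 e at the transition state. Its C1 appears as C1 with a charge of -0.16 e at the reactant end of the path, then C1 with a charge of -0.24 e at the transition state.

Where on the way, then, does the saddle point stand? Si9-C1 has covered 51% of the way to its product bond order, and Si9-C4 has covered 50% of the way to its product bond order. On average the two forming and breaking bonds stand at 51% of their change in bond order. The blind forecast that the transition state would be central holds: the transition state is central.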